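Which groups sit at the reacting atoms of `O=[C:5]1C[CH:6]=[CH:3][NH:2]1>>[H]/[N:2]=[CH:3]/[C@H:6]1C[C:5]1=O`? C5 is a carbonyl carbon bonded to N2, and N2 bears one hydrogen. C3 and C6 are the two ends of a carbon-carbon double bond, and each bears one hydrogen. A carbon-carbon bond forms, a carbon-nitrogen bond breaks, a carbon-nitrogen single bond becomes a double bond and a carbon-carbon double bond becomes a single bond: this step and the other members of its class, steps that start from one molecule, taken from two public data sets and computed anew, share this pattern of bonds. The class takes in which changing bonds share an atom and leaves out all else in a structure; in size the members go up to 10 non-hydrogen atoms.

What is the reactant? It is a single neutral molecule, a five-membered lactam. Its ring runs from the carbonyl carbon C5 through a methylene carbon to C6, on to C3, then to N2 and back to C5. N2 stands between C5 and C3, and the methylene carbon stands between C5 and C6.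

Which bonds change, and between which atoms? C5-N2, the amide bond of the ring, breaks. C5 and C6, both bonded to the methylene carbon, become bonded to each other: C5-C6 is the new bond. C3-N2 rises to a double bond and C6-C3 drops to a single bond. At the saddle point the reacting atoms C5, C6, C3 and N2 form a ring of four atoms.

What is new in the product? It is a cyclopropanone, with a three-membered ring of C5, C6 and the methylene carbon. C5 now bears two ring carbons beside its oxygen. C6 is a stereocentre as drawn and bears an imine group, in which C3 and N2 each bear one hydrogen.

The two barriers told here count from the minimum at the reactant end of the path; in this class one molecule passes through the saddle point; all at B3LYP-D3(BJ)/def2-SVP, geometries and harmonic frequencies too, as an ideal gas at 298.15 K and 1 atm.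

A Gibbs free energy of activation adds to the electronic barrier the changes in zero-point energy, thermal enthalpy and, times minus the temperature, entropy.

-3.4 kcal/mol: that is the correction of this step, whose barrier is 70.8 kcal/mol in electronic energy and 67.4 kcal/mol in free energy.

-0.9 kcal/mol is the entropy term by itself: translation and nearly all rotation of the single molecule carry through to the saddle point unchanged.

Over 194 counted steps of the class: a median correction of -1.7 kcal/mol, -3.4 kcal/mol to -0.6 kcal/mol for four in five; this step's correction lies at the lower end of that range.

With 1.7 kcal/mol taken off, the electronic barrier met the barrier in free energy within 1.7 kcal/mol in at least four of five counted steps; the same serves for a further step of the class.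

Tried on this step: 70.8 kcal/mol with 1.7 kcal/mol taken off comes to 69.1 kcal/mol; the calculation gives 67.4 kcal/mol: 1.7 kcal/mol off, inside the margin.

How often such an estimate holds was counted on some computed cases of the class; for further cases it may hold less often.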